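Three bonds are at stake in `C1CC1[C:7](C1CC1)=[O+:8][O-:9].CC[OH:4]>>CC[O:4][C:7](C1CC1)(C1CC1)[O:8][OH:9]`: C7-O4 and O9-H4 form, and O4-H4 breaks. As drawn, from left to right, this step is an addition of the O-H bond of a single water or alcohol molecule across a carbonyl oxide, computed in the gas phase.

Trust nothing that the drawing does not show, and read it atom by atom. C7 carries two three-membered rings and a double bond to O8. O8 bears the formal positive charge, and O9, bonded to O8 alone, bears the formal negative charge. In the alcohol, O4 holds an ethyl group and H4. On the right of the arrow, C7 has four single bonds: to O4, to O8 and to one carbon of each ring. C7-O8 drops to a single bond, O8 stays bonded to O9, and the former H4 now stands on O9. Both formal charges are gone from the drawing. The two rings and the ethyl group are drawn alike on both sides of the arrow. So H4 has to move from O4 to O9, and O4 has to bond to C7, while O8 lies between C7 and O9 in both drawings.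

A drawing carries no energies, and each claim from here on has to be tested against the calculation. What follows is electronic energy at B3LYP-D3(BJ)/def2-SVP in the gas phase, with each barrier counted from the complex of the two partners, wherever nothing else is named. The charges are IAO charges and the bond orders are of Wiberg's kind, in the IAO basis.

Begin on the climb with H4, the atom that has to change partners. How far does it stand from O4 and from O9, and how far is O4 from C7? 24% into the stretch of the path in which the bonds change, the electronic energy at B3LYP-D3(BJ)/def2-SVP in the gas phase stands at 8.6 kcal/mol above the complex of the two partners; C7-O4 is 2.19 Å long (bond order 0.16), O9-H4 is 1.54 Å long (0.22), O4-H4 is 1.03 Å long (0.66).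

Where, then, is the top of the climb? The transition state comes at 40% of the stretch of the path in which the bonds change. How high is that top? The calculation finds a barrier of 10.7 kcal/mol at B3LYP-D3(BJ)/def2-SVP in the gas phase, in electronic energy, above the complex of the two partners. Beside it stands a barrier of 10.5 kcal/mol at ωB97M-V/def2-TZVP//B3LYP-D3(BJ)/def2-SVP in the gas phase, in electronic energy, above the complex of the two partners.

Three bonds share that saddle point. Which of them has come furthest there? At the transition state, C7-O4, O9-H4 and O4-H4 are about equally far along. And how far have they come on average? Judged by how far the bond changes have come at the transition state, 35% on average (under 40% early, over 60% late), the transition state is early; the per cent of the stretch says where it lies on the way, which is another measure.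

Now H4 alone, with its two bonds. Do O9-H4 and O4-H4 change together, or one after the other? Along the path O9-H4 and O4-H4 change together.

Past the saddle point, the drawing can be put to the test once more: has O4-H4 really gone, and is C7-O4 a bond yet? 96% into the stretch of the path in which the bonds change, the electronic energy at B3LYP-D3(BJ)/def2-SVP in the gas phase stands at 12.0 kcal/mol below the complex of the two partners; C7-O4 is 1.52 Å long (bond order 0.85), O9-H4 is 0.98 Å long (0.79), O4-H4 is 1.81 Å long (0.08). The path goes on beyond the point at 96% of that stretch: the energy there is still 8.0 kcal/mol above the minimum at the product end of the path. The step as drawn has a -20.0 kcal/mol reaction energy at B3LYP-D3(BJ)/def2-SVP in the gas phase, in electronic energy, between the minima at the two ends of the path.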